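`CC(=O)[N-:9]/[N+:5](C)=[N:3]/C.C/[CH:4]=[CH:2]/CC#N`

An acetyl group sits on N9, a methyl group on N5 and another methyl group on N3 of the azimine, while the alkene carries a methyl group on C4 and a cyanomethyl group on C2: `CC(=O)[N-:9]/[N+:5](C)=[N:3]/C.C/[CH:4]=[CH:2]/CC#N>>CC(=O)[N:9]1[N:5](C)[N:3](C)[C@@H:4](C)[C@@H:2]1CC#N`. The step drawn here, read from left to right, is a 1,3-dipolar cycloaddition of an azimine to an alkene. The azimine `C/[N:3]=[N+:5](\C)[N-:9]C(C)=O` is an open chain of three nitrogen atoms. Its terminal atom N9 bears the formal negative charge and is bonded to the carbonyl carbon of the acetyl group. The central atom N5 bears the formal positive charge along with its methyl group. The other terminal atom, N3, is formally neutral and is joined to N5 by the double bond as drawn. The alkene `C/[CH:4]=[CH:2]/CC#N` has the double bond C4-C2, with one hydrogen on each of its carbons and the methyl and cyanomethyl groups drawn trans. One methylene carbon stands between C2 and the cyano group, and neither the cyano group nor the acetyl carbonyl takes part in the bond changes as drawn. Two bonds form between the two molecules: N3-C4 joins the methyl-bearing terminal nitrogen to the methyl-bearing alkene carbon, and N9-C2 joins the acetyl-bearing nitrogen to the carbon with the cyanomethyl group. In the same step N3-N5 drops to a single bond and C4-C2 drops to a single bond. The product `CC(=O)[N:9]1[C@@H:2](CC#N)[C@H:4](C)[N:3](C)[N:5]1C` holds a new saturated five-membered ring of three nitrogen atoms in a row and two carbon atoms, and it bears no formal charge. C4 and C2 are now stereocentres, each bonded to one ring nitrogen. On geometries from B3LYP-D3(BJ)/def2-SVP throughout: electronic energies in the gas phase, with barriers from the separated molecules. The barrier of this step: 14.3 kcal/mol at M06-2X/def2-TZVP; 13.4 kcal/mol at ωB97M-V/def2-TZVP; the move, -0.9 kcal/mol. Among the 162 steps of its class computed alike the median move is -0.6 kcal/mol; between -1.4 kcal/mol and +0.2 kcal/mol lie eight of ten: this step lies inside that span. A next step of this class computed alike: its barrier at M06-2X/def2-TZVP plus the class's median, give or take 0.8 kcal/mol, is what to expect at ωB97M-V/def2-TZVP: it held in eight of ten or more of these steps. For this step too the sum came within the allowance: 13.7 kcal/mol, 0.3 kcal/mol from its barrier at ωB97M-V/def2-TZVP; taken as it is, the barrier at M06-2X/def2-TZVP misses that at ωB97M-V/def2-TZVP by 0.9 kcal/mol; this step is one of the 162 steps counted.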